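`C[CH:4]=[N+:7]=[N-:2].Fc1ccc([C:6](c2ccccc2)=[S:9])cc1`

A methyl group sits on C4, the carbon end of the diazo unit in `C[CH:4]=[N+:7]=[N-:2]`, and a phenyl ring and a para-fluorophenyl ring sit on C6, the thiocarbonyl carbon of `Fc1ccc([C:6](c2ccccc2)=[S:9])cc1`. The product side is one molecule, `C[C@H:4]1[N:7]=[N:2][C@@:6](c2ccccc2)(c2ccc(F)cc2)[S:9]1`. As drawn, from left to right, this step is a 1,3-dipolar cycloaddition of a diazo compound to a thiocarbonyl group. The other way round in which these two partners could join is not computed here, so this calculation says nothing on which way round is preferred. The reactant side holds two separate molecules. In the diazo compound, C4, N7 and N2 form a chain of three atoms, with a formal plus charge on N7 and a formal minus charge on N2. In the thioketone, C6 and S9 share a double bond. Two bonds form in this step. The new bond C4-S9 joins the methyl-bearing carbon of one molecule to the sulfur of the other. The new bond N2-C6 joins the end nitrogen of the chain to the aryl-bearing carbon. C4-N7 drops to a single bond, and S9-C6 drops to a single bond. The product has a five-membered ring of one sulfur, two nitrogens and two carbons. Its formal charges are gone: N7 and N2 are neutral as drawn. S9 now stands between two carbons, as a ring thioether sulfur. C4 and C6 each carry four single bonds on the product side, where each had a double bond on the reactant side. Both are stereocentres in the product as drawn, and the drawing fixes the configuration at each. Everything here is at B3LYP-D3(BJ)/def2-SVP in the gas phase, the geometries and harmonic frequencies too; in this class two molecules become one; both reaction energies are taken between the separate, relaxed molecules of the two sides, the reactant side's energy being taken off the product side's. A correction of +3.2 kcal/mol leads from this step's reaction energy of -25.4 kcal/mol in electronic energy to -22.2 kcal/mol with zero-point energy. The correction is a change in zero-point energy, the energy that every vibration keeps even at absolute zero: two molecules end as one, so free motion has turned into further vibrations, and the product side holds more zero-point energy. Class aside, over 22,029 computed steps in which two molecules become one, none larger than 28 non-hydrogen atoms, the median of the corrections is +4.5 kcal/mol and four in five fall between +3.4 kcal/mol and +5.6 kcal/mol; for a similar step of a class not counted here: add 4.5 kcal/mol to its electronic reaction energy; margin 1.1 kcal/mol. That margin comes from the classes counted, most of them cycloadditions, and holds less often outside them. For the 71 steps counted in this class alone the correction has a median of +4.0 kcal/mol and spans +3.4 kcal/mol to +4.7 kcal/mol in four cases of five; the step told here stands under that range. Knowing the class sharpens the estimate: add 4.0 kcal/mol to the electronic reaction energy of a further step to reach the one with zero-point energy, margin 0.7 kcal/mol (how far that range reaches from its median); neither margin says how accurate a reaction energy is at this level: each measures the spread of the correction. For this step the coarser estimate is -20.9 kcal/mol, the computed value -22.2 kcal/mol: 1.3 kcal/mol away, outside the coarser rule's margin of 1.1 kcal/mol. Worked with the class's median, -25.4 kcal/mol plus 4.0 kcal/mol comes to -21.4 kcal/mol, 0.8 kcal/mol from the computed -22.2 kcal/mol, outside the class's margin of 0.7 kcal/mol; here the class's rule comes nearer. For steps much like this one the more reliable ωB97M-V/def2-TZVP puts the electronic reaction energy about 8 kcal/mol lower than B3LYP-D3(BJ)/def2-SVP does, which would make it about -33 kcal/mol for this step.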